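In the step `[Pd+:1](<-[OH:4][B-:5]1([c:3]2ccc(F)cc2)OCCO1)([c:6]1nn2c(cc1)ncc2C(/C=C1/C(=O)Nc2c1cc(cc2)F)=O)<-[P:2](C(C)C)(C(C)C)C(C)C>>[Pd:1](<-[P:2](C(C)C)(C(C)C)C(C)C)([c:6]1nn2c(cnc2cc1)C(/C=C1\c2cc(ccc2NC1=O)F)=O)(<-[OH:4][B:5]1OCCO1)[c:3]1ccc(F)cc1`, Pd1-C3 forms and C3-B5 breaks. What happens here is an aryl transfer from boron to palladium (a transmetalation). Pd1 carries C6 of a fused bicyclic heteroaryl group with a ring nitrogen at the junction. A ketone on that group leads through an alkene to a fluorinated lactam fused to a benzene ring, and this side chain stays remote from the metal. The phosphine is triisopropylphosphine, bound through P2. The neural network potential OrbMol v2 produced the energies and geometries. O4, a hydroxy oxygen, links Pd1 to B5. Besides O4, B5 holds the two oxygens of a dioxaborolane ring and, through C3, a para-fluorophenyl group. This aryl group is the one that moves, while the dioxaborolane stays on O4 and therefore on the metal.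

The drawing leaves several matters open. Where does C3 sit relative to the metal at the outset? C3 already touches Pd1 at the start, though the drawing shows no bond between the two. Which atoms face each other across Pd1 at the saddle? At the saddle point C3 stands opposite P2, and O4 opposite C6. How far have the two reacting bonds travelled there? At the transition state Pd1-C3 is 2.15 Å; it is 2.34 Å in the form it leaves and 2.05 Å in the form it reaches. In the form it leaves C3-B5 is 1.64 Å, at the saddle point 2.00 Å. What becomes of the geometry at boron as the aryl group departs? The total of the angles between the oxygens at B5 reads 342° at the transition state, against 325° in the form it leaves and 360° in the form it reaches. How does the aryl group tilt between the metal and boron? The angle Pd1-C3-B5 passes from 85° in the form it leaves to 76° in the transition structure. The potential imitates ωB97M-V in def2-TZVPD. What happens to the axis through the metal and to the bond holding the heteroaryl group? The angle C6-Pd1-O4 goes from 173° through 168° in the transition state to 171°. At the saddle point Pd1-C6 comes to 1.98 Å; it is 1.98 Å in the form it leaves and 1.97 Å in the form it reaches.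

What remains is the energy profile. Energies are gas-phase electronic energy, measured from the first minimum. The path crosses a saddle point 9.0 kcal/mol above the start. The path was followed from a single starting conformer. Counted from the start, the final form is 3.6 kcal/mol lower. The same profile gives 12.6 kcal/mol for the reverse step. This is one step of the cycle, from a complex taken as formed.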